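`C[C:4](C)([S@+:8](c1ccncc1)[CH2-:5])[CH3:9]>>c1cc([S:8][CH3:5])ccn1.C[C:4](C)=[CH2:9]`

`C[C:4](C)([S@@+:8](c1ccc(C#N)cc1)[CH2-:5])[CH3:9]>>N#Cc1ccc([S:8][CH3:5])cc1.C[C:4](C)=[CH2:9]`

As drawn, from left to right, either reaction is an alpha',beta elimination of a free sulfonium ylide over five centres, the ylide carbon taking the beta hydrogen, giving an alkene and a sulfide.

In both the 4-pyridyl member and the 4-cyanophenyl member, the reactant is a sulfonium ylide in which S8 carries a formal positive charge and three carbon substituents. Two of these are common to the members: the ylide methylene C5, with its formal negative charge, and a tert-butyl group attached through its quaternary carbon C4. One methyl carbon of that tert-butyl group, C9, bears the hydrogen H9. In the drawn change, H9-C5 forms, H9-C9 breaks and C4-S8 breaks. C4-C9 rises to a double bond. The third substituent on S8 is the one group that differs. In the 4-pyridyl member it is a pyridine ring joined through the carbon opposite its ring nitrogen; in the 4-cyanophenyl member it is a benzene ring with a cyano group on the carbon opposite the point of attachment. This group is bonded directly to S8, an atom that loses a bond, and it stays on S8 in the product. Each reaction gives the same alkene, which holds C4 and C9, and a sulfide in which S8 keeps its ring and C5, now a methyl group carrying the former H9.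

No lower barrier is named where the two lie within 1.0 kcal/mol; for either member a barrier is the height above the reactant at its lowest located minimum; the kind of energy and the medium stay the same throughout: electronic energy, in the gas phase; no structure is optimised anew for either level: the geometries are those of B3LYP-D3(BJ)/def2-SVP.

For the 4-pyridyl member the barrier at B3LYP/def2-SVP is 8.2 kcal/mol, for the 4-cyanophenyl member it is 9.3 kcal/mol; between the two lies a gap of 1.1 kcal/mol, the 4-pyridyl member being the lower.

At B3LYP-D3(BJ)/def2-SVP one finds a barrier of 8.8 kcal/mol for the 4-pyridyl member and of 9.5 kcal/mol for the 4-cyanophenyl member; at 0.7 kcal/mol apart the two are too close to call.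

Between B3LYP/def2-SVP and B3LYP-D3(BJ)/def2-SVP the two barriers move by +0.6 kcal/mol (the 4-pyridyl member) and +0.2 kcal/mol (the 4-cyanophenyl member); taken as the 4-cyanophenyl member's barrier less the 4-pyridyl member's, the gap is +1.1 kcal/mol at B3LYP/def2-SVP and +0.7 kcal/mol at B3LYP-D3(BJ)/def2-SVP, a move of 0.4 kcal/mol.

With 40 pairs of 33 reactions of this class counted, a single barrier moves by a median of 0.6 kcal/mol, the gap of a pair by a median of 0.4 kcal/mol, signs left aside; eight of ten gaps stay within 0.8 kcal/mol; the order that is called at B3LYP/def2-SVP, in 29 pairs, stands at B3LYP-D3(BJ)/def2-SVP in 21, is turned round in none and is too close to call in 8; the count takes in this pair too.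

As for a further pair of this class, the gap at B3LYP-D3(BJ)/def2-SVP is estimated as the gap at B3LYP/def2-SVP, plus or minus 0.8 kcal/mol in eight cases of ten; a single barrier moves further, though by less than twice as much: 0.6 kcal/mol in the median against 0.4 kcal/mol; these numbers leave aside how near either level comes to the truth.

This pair's gap moves by 0.4 kcal/mol, within the allowance of 0.8 kcal/mol; and the order that is called at B3LYP/def2-SVP cannot be called at B3LYP-D3(BJ)/def2-SVP.

How often such an estimate holds was counted on some computed cases of the class; for further cases it may hold less often.

B3LYP-D3(BJ)/def2-SVP puts the barriers too low: on the same geometries ωB97M-V/def2-TZVP gives 19.6 kcal/mol for the 4-pyridyl member and 19.3 kcal/mol for the 4-cyanophenyl member.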